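`C/[CH:8]=[CH:9]/[CH:6]=[CH2:4].N#C[C:5](C#N)=[CH2:3]`

Both reactions use the same partner, `N#C[C:5](C#N)=[CH2:3]`, with two cyano groups on C5 and a bare methylene end at C3. Both also use a chain of four carbons, C4, C6, C9 and C8, with a double bond at each end of it. Drawn for the methyl member, the reaction is `C/[CH:8]=[CH:9]/[CH:6]=[CH2:4].N#C[C:5](C#N)=[CH2:3]>>C[C@H:8]1[CH:9]=[CH:6][CH2:4][C:5](C#N)(C#N)[CH2:3]1`. Two bonds form, C4-C5 and C8-C3, and the product is a six-membered ring. In that ring C6-C9 rises to a double bond, while C4-C6, C9-C8 and C5-C3 each drop to a single bond.

The one change is the group on C8: methyl in one reaction, fluoro in the other, whose diene is `F/[CH:8]=[CH:9]/[CH:6]=[CH2:4]`. C8 gains a bond in the reaction, and the group sits directly on that reacting atom. What does the swap do to the barrier? Does anything move at the new bond on C8, or at the new bond at the other end of the chain? And where does each reaction end?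

Take the barrier to begin with. Here the level is ωB97M-V/def2-TZVP//B3LYP-D3(BJ)/def2-SVP in the gas phase, energies are told in electronic energy and a barrier is measured from the separated molecules, save where something else is named. In the calculation, from the methyl member to the fluoro member the barrier in electronic energy above the separated molecules at ωB97M-V/def2-TZVP//B3LYP-D3(BJ)/def2-SVP in the gas phase goes up by 1.3 kcal/mol, from 13.9 kcal/mol to 15.2 kcal/mol.

Now for the two transition states, in each of which the reacting atoms form a ring of six atoms. The bond orders are of Wiberg's kind, in the IAO basis, at B3LYP-D3(BJ)/def2-SVP. The changed group stands on C8, and the bond to ask about is C8-C3; then comes C4-C5, at the other end of the chain. How long is each of them? C4-C5 at the transition state of the methyl member, 2.56 Å, is longer than C8-C3, 2.03 Å. C4-C5 at the transition state of the fluoro member, 2.58 Å, is longer than C8-C3, 2.02 Å.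

Which of the two new bonds has come further in each reaction? C8-C3 is further along than C4-C5 at the transition state of the methyl member, and at the transition state of the fluoro member, C4-C5 is less advanced than C8-C3. Setting the two structures side by side, the two members are about the same in the C4-C5 distance, the C8-C3 distance, the mean share of their change in bond order that the two forming bonds have made and the synchronicity, all at the transition state. And where do these saddle points stand on the way from the starting molecules to the ring? In the computed paths, the transition state is early in both members.

The step ends at the rings `C[C@H:8]1[CH:9]=[CH:6][CH2:4][C:5](C#N)(C#N)[CH2:3]1` and `N#C[C:5]1(C#N)[CH2:4][CH:6]=[CH:9][C@H:8](F)[CH2:3]1`, each still carrying its group on C8. The reaction energy in electronic energy between the separate, relaxed molecules of the two sides at ωB97M-V/def2-TZVP//B3LYP-D3(BJ)/def2-SVP in the gas phase for the methyl member, -46.4 kcal/mol, and that for the fluoro member, -46.7 kcal/mol, are about the same.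

One further pair of barriers remains to be read beside the first. The barrier in electronic energy above the separated molecules at B3LYP-D3(BJ)/def2-SVP in the gas phase for the methyl member, 7.8 kcal/mol, and that for the fluoro member, 8.6 kcal/mol, are about the same.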